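The drawing to work from is `COc1ccc([C:8]2=[CH:5][CH2:7][C:2](=[O:3])[C@@H:4]2C)cc1>>COc1ccc(/[C:8]([CH:5]=[CH2:7])=[CH:4]/C)cc1.[C-:2]#[O+:3]`. Start with the ring on the left of the arrow. It has five atoms, and going round it they are C2, C4, C8, C5 and C7. C2 is a ketone carbon, with O3 double-bonded to it. On one side of C2 stands C4, which carries a methyl group and one hydrogen and is the only stereocentre in the molecule. On the other side stands C7, a plain methylene carbon. C8 and C5 share the one carbon-carbon double bond of the ring. C8 carries the para-methoxyphenyl group and C5 carries one hydrogen. Each neighbour of the ketone carbon is also bonded to one end of that double bond: C4 to C8 and C7 to C5.

Now the right of the arrow. The ring is gone and there are two products. One is carbon monoxide, made of C2 and O3. The other is an open chain running C7, C5, C8, C4, with the para-methoxyphenyl group still on C8 and the methyl group still on C4. This chain is a diene, with a methylene end at C7. As drawn, the methyl group lies on the same side of the C8-C4 double bond as the vinyl group, and C4 is a stereocentre no longer. To get there, C2 lets go of both ring neighbours. No new bond joins atoms that were apart in the ring: everything else is a change of bond order, along the chain and between C2 and O3.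

No structure was relaxed in a solvent: each number there rests on single points at the gas-phase geometries and is set against the gas phase; energies are electronic, at B3LYP-D3(BJ)/def2-SVP, the barrier counted from the minimum at the reactant end of the path; 0.5 kcal/mol or less counts as about the same. The calculation gives this step a barrier of 58.3 kcal/mol in the gas phase. In acetonitrile the conductor-like model raises the barrier by 2.0 kcal/mol and SMD raises it by 3.1 kcal/mol. In toluene the conductor-like model raises the barrier by 1.1 kcal/mol and SMD raises it by 2.3 kcal/mol. Of the two solvents in the conductor-like model, acetonitrile gives the higher barrier, by 0.9 kcal/mol. The charges are IAO charges. The labelled atoms are C2 and O3 of the ketone, C4 with its methyl group, C7, and C5 and C8 of the ring double bond; at them C7-C2 and C4-C2 break, C7-C5 and C8-C4 rise to double bonds, C5-C8 drops to a single bond, and C2-O3 rises to the triple bond of carbon monoxide. The labelled atoms bear 0.41 e less charge, whatever its sign, at the transition state than at the reactant end of the path. Of every 100 steps computed alike whose labelled atoms bear over 0.10 e less charge, signs aside, at the transition state, acetonitrile in the conductor-like model lowers the barrier in 31, leaves it about the same in 35 and raises it in 34: this step is one of the 34 with the higher barrier; in SMD acetonitrile raises this step's barrier.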